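`C[CH:3]=[C:6]=O.C1COC([CH:1]=[O:5])O1`

Two bonds have to form: C3-C1 and C6-O5. Nothing breaks outright, but C3-C6 drops to a single bond and C1-O5 drops to a single bond. The ketene `C[CH:3]=[C:6]=O` brings C3, which carries the methyl group, and C6, which carries the carbonyl oxygen. The aldehyde `[O:5]=[CH:1]C1OCCO1` brings O5 and C1, and C1 is joined to the five-membered ring with its two oxygens. The new bonds link C3, C6, O5 and C1 into the four-membered ring of `C[C@H]1C(=O)O[C@@H]1C1OCCO1`.

Where do the structures come from? The saddle point and the minima on both sides were optimised at B3LYP-D3(BJ)/def2-SVP. Every other level here is a single point on those geometries.

How high is the barrier at each level? For the energies, what follows is electronic energy at B3LYP-D3(BJ)/def2-SVP in the gas phase wherever nothing else is named, with each barrier counted from the separated molecules. In the calculation the step faces a 14.8 kcal/mol barrier in electronic energy above the separated molecules at B3LYP-D3(BJ)/def2-SVP in the gas phase. The next level keeps the basis set and takes another functional. On those geometries the step faces an 18.4 kcal/mol barrier in electronic energy above the separated molecules at ωB97X-D/def2-SVP//B3LYP-D3(BJ)/def2-SVP in the gas phase. The level after that keeps this functional and takes another basis set. On the same geometries the step faces a 21.0 kcal/mol barrier in electronic energy above the separated molecules at ωB97X-D/def2-TZVP//B3LYP-D3(BJ)/def2-SVP in the gas phase.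

What lies between the two sides of the reaction, with the four-membered ring closed? Taking the levels in the same order, the calculation finds a reaction energy in electronic energy between the separate, relaxed molecules of the two sides at B3LYP-D3(BJ)/def2-SVP in the gas phase that comes to -40.3 kcal/mol. Next comes a reaction energy in electronic energy between the separate, relaxed molecules of the two sides at ωB97X-D/def2-SVP//B3LYP-D3(BJ)/def2-SVP in the gas phase that comes to -45.8 kcal/mol. The last entry is a reaction energy in electronic energy between the separate, relaxed molecules of the two sides at ωB97X-D/def2-TZVP//B3LYP-D3(BJ)/def2-SVP in the gas phase that comes to -39.2 kcal/mol.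

How far does each of the other levels stand from the level of the geometry? Take the change of functional first: in electronic energy in the gas phase, the change from B3LYP-D3(BJ)/def2-SVP to ωB97X-D/def2-SVP//B3LYP-D3(BJ)/def2-SVP raises the barrier, counted from the separated molecules, by 3.6 kcal/mol. With the basis set changed as well, in electronic energy in the gas phase, the change from B3LYP-D3(BJ)/def2-SVP to ωB97X-D/def2-TZVP//B3LYP-D3(BJ)/def2-SVP raises the barrier, counted from the separated molecules, by 6.2 kcal/mol.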